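`[H]/N=[C:3](\[N:2]=[C:4]=O)[NH:7]N`

Three nitrogens sit on C3 of the reactant in `[H]/N=[C:3](\[N:2]=[C:4]=O)[NH:7]N>>N=[C:3]=[N:2][C:4](=O)[NH:7]N`: an imino nitrogen, N7 of a hydrazinyl group, and N2 of an isocyanate group. The class of this step gathers steps that start from one molecule, drawn from a public data set and recomputed alike, in each of which, as here, a carbon-nitrogen bond forms, a carbon-nitrogen bond breaks, a carbon-nitrogen single bond becomes a double bond and a carbon-nitrogen double bond becomes a single bond. For the class it counts which bonds change and which of them share an atom, nothing else in the molecule; no member has more than 10 non-hydrogen atoms. N2 stands between the two carbons of the step, with a single bond to C3 and a double bond to C4. C4 is the carbon of the isocyanate group and also has a double bond to oxygen. N7 carries one hydrogen and a terminal amino group, and C3 is its only carbon neighbour. Neither molecule contains a ring as drawn. In the step, N7 is transferred from C3 to C4: the N7-C3 bond breaks and the N7-C4 bond forms. The reacting atoms N7, C3, N2 and C4 form a ring of four atoms at the saddle point. N2-C4 drops to a single bond, and C3-N2 rises to a double bond. The product is new in two places: C3 now bears two double bonds, to the imino nitrogen and to N2, as the carbon of a carbodiimide unit, and C4 is now a carbonyl carbon that bears N2 and N7. Barriers from the minimum at the reactant end of the path, in electronic energy, in the gas phase, on geometries optimised at B3LYP-D3(BJ)/def2-SVP. Between B3LYP-D3(BJ)/def2-SVP and ωB97M-V/def2-TZVP this step's barrier moves by -2.8 kcal/mol: from 36.3 kcal/mol to 33.5 kcal/mol. Of its class 116 steps are computed alike: for them that move has a median of -1.3 kcal/mol, and eight of ten lie between -3.4 kcal/mol and +0.4 kcal/mol: this step lies inside that span. The class moves by -1.3 kcal/mol in the median, by less than its allowance; on a single step the median may help or not; the barrier at ωB97M-V/def2-TZVP of a next step computed alike is estimated by its barrier at B3LYP-D3(BJ)/def2-SVP with the class's median added, give or take 2.1 kcal/mol: of the steps counted, eight of ten or more bear that out. Two distances for this step: 2.8 kcal/mol between its barriers at B3LYP-D3(BJ)/def2-SVP and at ωB97M-V/def2-TZVP as they stand, 1.5 kcal/mol once the median is added (35.0 kcal/mol): the latter is within the allowance. This step is one of the 116 steps counted.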